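Notes to self on the hydrogen shift in `[CH2:7]=[CH:6]/[CH:3]=[CH:2]\[CH2:1]COC`. Start with what sits where. C1 is a saturated carbon that carries the migrating H1; on one side it is joined to the methylene group that bears the methoxy oxygen, on the other side to C2. From C2 a diene runs out: C2 and C3 share a cis double bond, C3 is singly bonded to C6, and C6 is doubly bonded to the terminal methylene carbon C7. The ether oxygen is therefore one carbon away from the reacting chain and touches none of the reacting atoms directly.

With labels, the step is `COC[CH2:1]/[CH:2]=[CH:3]\[CH:6]=[CH2:7]>>COC/[CH:1]=[CH:2]\[CH:3]=[CH:6]/[CH3:7]`. H1-C1 breaks and H1-C7 forms. C1-C2 rises to a double bond and C2-C3 drops to a single bond. C3-C6 rises to a double bond and C6-C7 drops to a single bond. The product `[CH3:7]/[CH:6]=[CH:3]\[CH:2]=[CH:1]/COC` is again a conjugated diene, now with a methyl end at C7 and with the ether-bearing methylene group attached directly to the alkene carbon C1.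

The saddle point and both minima were optimised at B3LYP-D3(BJ)/def2-SVP; the other levels are single points on those structures. Two things are open. How high is the barrier? How does the number differ between levels?

Convention for everything below: energies are given in electronic energy at B3LYP-D3(BJ)/def2-SVP in the gas phase, unless something else is named, and a barrier is counted from the reactant at its lowest located minimum.

Shifts come ahead of absolute values. For this saddle point, going from B3LYP-D3(BJ)/def2-SVP to M06-2X/def2-TZVP//B3LYP-D3(BJ)/def2-SVP, in electronic energy in the gas phase, raises the barrier, counted from the reactant at its lowest located minimum, by 3.3 kcal/mol. Next level in the series: going from B3LYP-D3(BJ)/def2-SVP to ωB97X-D/def2-SVP//B3LYP-D3(BJ)/def2-SVP, in electronic energy in the gas phase, raises the barrier, counted from the reactant at its lowest located minimum, by 1.8 kcal/mol.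

Now the barriers themselves, same sequence of levels: with the saddle point and the minima on both sides kept as optimised at B3LYP-D3(BJ)/def2-SVP, the barrier in electronic energy above the reactant at its lowest located minimum in the gas phase comes to 35.6 kcal/mol at B3LYP-D3(BJ)/def2-SVP, 38.9 kcal/mol at M06-2X/def2-TZVP and 37.4 kcal/mol at ωB97X-D/def2-SVP.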